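`C[CH2:7][CH:8](C)[N:3]=[CH2:4]`

A methyl group, one hydrogen and an ethyl group sit on C8, the carbon next to the nitrogen N3 of a neutral imine. The reaction as drawn is `C[CH2:7][CH:8](C)[N:3]=[CH2:4]>>C[CH:8]=[N+:3]=[CH-:4].C[CH3:7]`. What is called its class here: steps of two public data sets, computed anew, whose bonds form, break and change in order between the same elements and in the same pattern as this one's. The reactant `[CH2:4]=[N:3][CH:8](C)[CH2:7]C` has six heavy atoms, five carbons and one nitrogen. N3 bears no hydrogen; it has a single bond to C8 and a double bond to C4. C4 is the end carbon of that double bond and bears two hydrogens, one of them H4. C7 is the methylene carbon of the ethyl group: besides its bond to C8 it bears two hydrogens and a methyl group. As drawn, C4 and C7 have no bond to each other and are linked only through N3 and C8. The methyl group and the hydrogen on C8 appear among none of the bonds that change, and neither does the methyl group on C7. Two bonds break in this step, C4-H4 and C8-C7. One bond forms, C7-H4: the hydrogen H4 leaves C4 and attaches to C7, and C7 departs from C8. C8-N3 rises to a double bond. One molecule thus gives two neutral molecules. The fragment that holds C7 is ethane, `C[CH3:7]`, with the former H4 as a new hydrogen on C7. The other is `[CH-:4]=[N+:3]=[CH:8]C`, in which N3 has two double bonds, to C8 and to C4, and a formal positive charge, while C4 bears one hydrogen and a formal negative charge. Gas phase, electronic energies, barriers from the minimum at the reactant end of the path; the geometries come from B3LYP-D3(BJ)/def2-SVP. 86.2 kcal/mol at M06-2X/def2-TZVP, 86.3 kcal/mol at ωB97M-V/def2-TZVP: this step's barrier moves by +0.1 kcal/mol between the two. For that change the class's median is +0.3 kcal/mol over 48 steps computed alike; eight of ten lie between -0.4 kcal/mol and +1.1 kcal/mol; this step lies inside that span. A small median move, +0.3 kcal/mol: what counts on a next step of this class computed alike is the allowance, 0.8 kcal/mol around the barrier at M06-2X/def2-TZVP with the median added: it held in eight of ten or more of these steps. For this step the sum is 86.5 kcal/mol and the barrier at ωB97M-V/def2-TZVP 86.3 kcal/mol: 0.2 kcal/mol apart, within the allowance; without the median added the miss is 0.1 kcal/mol; this step is itself among the 48 steps counted.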